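`C[CH:9]=[O:6].C/N=[CH:3]/[OH:8]`

At the saddle point of this step the reacting atoms form a ring of six atoms: C3, H3, C9, O6, H8 and O8. Around this ring, two hydrogens pass from `C/N=[CH:3]/[OH:8]` to `C[CH:9]=[O:6]`. H3-C3 breaks and C9-H3 forms. H8-O8 breaks and O6-H8 forms. C3-O8 rises to a double bond, and C9-O6 drops to a single bond. The products are `CN=C=O` and `CCO`.

Where do the geometries come from? The saddle point and the minima on both sides were optimised at B3LYP-D3(BJ)/def2-SVP in the gas phase, and every other level here is a single point on those geometries.

The drawing leaves two matters open. How high is the barrier to this exchange of hydrogens, and how far does that number differ from level to level? How much energy separates the two sides of the step? What follows is electronic energy at B3LYP-D3(BJ)/def2-SVP in the gas phase wherever nothing else is named, with each barrier counted from the separated molecules.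

What does the dispersion term do to the barrier at the level of the geometries? At B3LYP-D3(BJ)/def2-SVP, in electronic energy, the D3(BJ) dispersion term lowers the barrier, counted from the separated molecules, by 4.1 kcal/mol.

What does the step to M06-2X/def2-TZVP do, with its different functional and its different basis set? In electronic energy in the gas phase, the change from B3LYP-D3(BJ)/def2-SVP to M06-2X/def2-TZVP//B3LYP-D3(BJ)/def2-SVP raises the barrier, counted from the separated molecules, by 8.3 kcal/mol.

And the step to ωB97M-V/def2-TZVP? In electronic energy in the gas phase, the change from B3LYP-D3(BJ)/def2-SVP to ωB97M-V/def2-TZVP//B3LYP-D3(BJ)/def2-SVP raises the barrier, counted from the separated molecules, by 10.0 kcal/mol.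

With the shifts settled, how high are the barriers themselves? On the geometries optimised at B3LYP-D3(BJ)/def2-SVP, the saddle point's and those of the minima on both sides, the barrier in electronic energy above the separated molecules in the gas phase comes to 23.3 kcal/mol at B3LYP-D3(BJ)/def2-SVP, 27.4 kcal/mol at B3LYP/def2-SVP, 31.6 kcal/mol at M06-2X/def2-TZVP and 33.4 kcal/mol at ωB97M-V/def2-TZVP.

That leaves the energy between the two sides of the step, taken level by level in the same order. The calculation has a -10.3 kcal/mol reaction energy in electronic energy between the separate, relaxed molecules of the two sides at B3LYP-D3(BJ)/def2-SVP in the gas phase. Beside it stands a -10.5 kcal/mol reaction energy in electronic energy between the separate, relaxed molecules of the two sides at B3LYP/def2-SVP//B3LYP-D3(BJ)/def2-SVP in the gas phase. Next comes a -10.6 kcal/mol reaction energy in electronic energy between the separate, relaxed molecules of the two sides at M06-2X/def2-TZVP//B3LYP-D3(BJ)/def2-SVP in the gas phase. The last of the four is a -8.7 kcal/mol reaction energy in electronic energy between the separate, relaxed molecules of the two sides at ωB97M-V/def2-TZVP//B3LYP-D3(BJ)/def2-SVP in the gas phase.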